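On the board we have two open-chain molecules, a diazo ketone whose acetyl group sits on the diazo carbon, and an enal with a methyl group at the far end of its alkene: `CC(=O)[CH:2]=[N+:7]=[N-:5].C/[CH:1]=[CH:3]/C=O>>CC(=O)[C@@H:2]1[N:7]=[N:5][C@@H:1](C)[C@@H:3]1C=O`. As drawn, two bonds form, C2-C3 and N5-C1, and the product holds a five-membered ring with a nitrogen-nitrogen double bond. For the diazo compound and the enal, at the reactant end of the path the two partners lie side by side in one complex.

In e, and in the order reactant end of the path, transition state, product end, the labelled atoms bear these IAO charges, at B3LYP-D3(BJ)/def2-SVP: C2 -0.28, -0.15, -0.09; N7 0.24, 0.09, -0.12; N5 -0.09, -0.07, -0.10; C3 -0.22, -0.21, -0.19; C1 -0.05, -0.08, -0.03.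

N7 is the central nitrogen of the diazo group, the one we draw with the formal positive charge, and among the labelled atoms N7 has become more negative by 0.15 e on the way to the transition state, more than any other. C2 is its carbon neighbour, the diazo carbon that carries the acetyl group, and the largest shift toward positive charge among the labelled atoms on the way to the transition state is C2's: 0.13 e.

Bond by bond, the Wiberg order (IAO basis, at B3LYP-D3(BJ)/def2-SVP) at the reactant end of the path, the transition state, the product end: C2-C3 0.00, 0.33, 0.94; N5-C1 0.01, 0.43, 0.98; C2-N7 1.38, 1.26, 0.99; C3-C1 1.81, 1.40, 0.97; N7-N5 2.39, 2.21, 1.96.

The synchronicity at the transition state is 0.88: it is counted only over the bonds that form or break (C2-C3 and N5-C1), not over those that only change their order, and 1 would mean that all of them have gone through the same share of their change in bond order.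

In the mode that belongs to the single imaginary frequency of 439i cm-1 at the transition state, C2-C3 and N5-C1 share the stretching of the two forming bonds about evenly: 52% and 48%.

The Wiberg orders of an atom's own changing bonds, summed at the reactant end of the path, then at the transition state, then at the product end: N7 (C2-N7 and N7-N5): 3.77, 3.47, 2.95, with a value at the transition state that is neither its lowest nor its highest by as much as 0.10; C2 (C2-C3 and C2-N7): 1.38, 1.59, 1.93, with a value at the transition state that is neither its lowest nor its highest by as much as 0.10.

For the ring of five reacting atoms that closes across the alkene of the enal, we end with an 18.4 kcal/mol barrier in electronic energy above the separated molecules at ωB97M-V/def2-TZVP//B3LYP-D3(BJ)/def2-SVP in the gas phase.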